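In the nitrone `C/[N+:4]([O-:3])=[CH:7]/C1CC1`, N4 carries a methyl group and a formal positive charge, O3 is bonded to N4 and carries a formal negative charge, and C7, double-bonded to N4, bears one hydrogen and a cyclopropyl group. In the alkyne `N#CC[C:8]#[CH:9]`, the two carbons of the triple bond are unlike: C9 is a terminal carbon with one hydrogen, while C8 bears a cyanomethyl group, whose methylene carbon stands between C8 and the cyano group. O3 and C7 are the atoms of the nitrone that take up new bonds, and the two alkyne carbons can meet them in two ways.

One way is `C/[N+:4]([O-:3])=[CH:7]/C1CC1.N#CC[C:8]#[CH:9]>>C[N:4]1[O:3][C:8](CC#N)=[CH:9][C@@H:7]1C1CC1`. Here O3-C8 and C7-C9 form, and this route goes by the name of the substituted carbon at oxygen path. The other way is `C/[N+:4]([O-:3])=[CH:7]/C1CC1.N#CC[C:8]#[CH:9]>>C[N:4]1[O:3][CH:9]=[C:8](CC#N)[C@@H:7]1C1CC1`. Here C7-C8 and O3-C9 form, and this route is the substituted carbon at carbon path. In each case the double bond C7-N4 drops to a single bond, and the triple bond C8-C9 becomes a double bond.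

Each product holds a ring of five atoms: N4, O3, C7, C8 and C9. In `C[N:4]1[O:3][C:8](CC#N)=[CH:9][C@@H:7]1C1CC1` the cyanomethyl group stands on the ring carbon bonded to O3, and C9 keeps its hydrogen next to C7. In `C[N:4]1[O:3][CH:9]=[C:8](CC#N)[C@@H:7]1C1CC1` the cyanomethyl group stands on the ring carbon bonded to C7, and C9, with its hydrogen, is bonded to O3.

Three questions stay open. How high is each barrier? How evenly have the two new bonds come at each transition state? How is charge spread over the atoms that meet?

On both paths the reacting atoms form a ring of five atoms at the transition state. Throughout the comparison, the charges are IAO charges and the bond orders are of Wiberg's kind, in the IAO basis, at B3LYP-D3(BJ)/def2-SVP. Where along the path does this point lie? The transition state is early in both paths.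

For the energies, unless the sentence names something else, read every energy as electronic energy at ωB97M-V/def2-TZVP on geometries from B3LYP-D3(BJ)/def2-SVP in the gas phase and every barrier as measured from the separated molecules. The paths share their starting point, and the barrier in electronic energy above the separated molecules at ωB97M-V/def2-TZVP//B3LYP-D3(BJ)/def2-SVP in the gas phase on the substituted carbon at oxygen path, 9.9 kcal/mol, and that on the substituted carbon at carbon path, 10.5 kcal/mol, are about the same. Set side by side, the barrier in electronic energy above the separated molecules at ωB97M-V/def2-TZVP//B3LYP-D3(BJ)/def2-SVP in the gas phase of the substituted carbon at carbon path and that of the substituted carbon at oxygen path lie 0.6 kcal/mol apart, which counts as about the same. On this gap, the substituted carbon at oxygen path and the substituted carbon at carbon path lie too close to name a winner.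

What, then, tells the two transition states apart? The two paths are about the same in the mean share of their change in bond order that the two forming bonds have made and the charge on C7, all at the transition state. Other quantities do differ. How evenly are the two new bonds shared at each saddle point? The synchronicity at the transition state of the substituted carbon at oxygen path, 0.93, is smaller than that at the transition state of the substituted carbon at carbon path, 0.99. Bond by bond, at the transition state of the substituted carbon at carbon path, O3-C9 and C7-C8 are about equally far along.

O3 takes a new bond to carbon on each route. What charge does it hold at each transition state? The charge on O3 at the transition state of the substituted carbon at carbon path, -0.42 e, is more positive than that at the transition state of the substituted carbon at oxygen path, -0.46 e.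

Next come the two alkyne carbons. On one route C9 meets C7 and C8 meets O3, and on the other route the partners are exchanged. The two atoms, C9 and then C8, carry a charge of -0.27 e on C9 at the transition state of the substituted carbon at oxygen path and a charge of 0.02 e on C8. The same two atoms, in the same sequence, carry a charge of -0.14 e on C9 at the transition state of the substituted carbon at carbon path and a charge of -0.12 e on C8.

Beyond the transition states, each path ends in its own five-membered ring. How do the two products stand against the starting molecules? The reaction energy in electronic energy between the separate, relaxed molecules of the two sides at ωB97M-V/def2-TZVP//B3LYP-D3(BJ)/def2-SVP in the gas phase on the substituted carbon at carbon path, -52.3 kcal/mol, is higher than that on the substituted carbon at oxygen path, -54.1 kcal/mol.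

And how high are the two barriers at the level used for the geometries themselves? The barrier in electronic energy above the separated molecules at B3LYP-D3(BJ)/def2-SVP in the gas phase on the substituted carbon at oxygen path, 5.5 kcal/mol, and that on the substituted carbon at carbon path, 5.9 kcal/mol, are about the same.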